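Let us start with what is drawn on the board. The reactant is `C=NC(=C)N=C(C)C`, with labels `C=C([N:8]=C)[N:6]=[C:3](C)C`. C3 is an imine carbon that carries two methyl groups and is doubly bonded to N6. N6 is singly bonded to a central carbon that also bears an exocyclic methylene group and N8. N8 in turn is doubly bonded to a terminal methylene group. In the product, `C=[N+:8]1C([CH2-])=[N:6][C:3]1(C)C`, N8 is joined to C3, so a ring of four atoms closes: C3, N6, the central carbon and N8. As drawn, C3-N8 forms, C3-N6 drops to a single bond, the bond from N6 to the central carbon rises to a double bond, and the bond from the central carbon to its methylene group drops to a single bond. The drawing puts a positive formal charge on N8 and a negative one on the exocyclic methylene carbon.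

What would one expect from these structures alone? The forecaster reasoned that the lone pair on N8 would become the new bond and that the charge would be pushed through N6 out to the exocyclic carbon. It reasoned that a product with separated charges and no surrounding medium should lie above the neutral reactant. The forecaster thought the small ring and the two methyl groups on C3 would add to the cost of the climb. The forecaster concluded that the transition state should look like the charged product. It reasoned that one bond forming through one smooth electronic shift should give a path without a second phase.

Now we walk along the path. Two conventions go on the board: what follows is electronic energy at B3LYP-D3(BJ)/def2-SVP in the gas phase wherever nothing else is named, with each barrier counted from the minimum at the reactant end of the path, and the bond orders are of Wiberg's kind, in the IAO basis.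

We look at the distance between N8 and C3 at the reactant end of the stretch. 3% into the stretch of the path in which the bonds change, the electronic energy at B3LYP-D3(BJ)/def2-SVP in the gas phase stands at 26.8 kcal/mol above the minimum at the reactant end of the path; C3-N8 is 2.37 Å long (bond order 0.06).

Next we ask where the top of the path lies. The transition state lies at 75% of the stretch of the path in which the bonds change. The calculation gives a barrier of 47.7 kcal/mol in electronic energy above the minimum at the reactant end of the path at B3LYP-D3(BJ)/def2-SVP in the gas phase. On the same geometries it gives a barrier of 48.2 kcal/mol in electronic energy above the minimum at the reactant end of the path at ωB97M-V/def2-TZVP//B3LYP-D3(BJ)/def2-SVP in the gas phase. On the height: the blind forecast of 38.0 kcal/mol for the barrier in electronic energy above the minimum at the reactant end of the path at B3LYP-D3(BJ)/def2-SVP in the gas phase came out 9.7 kcal/mol too low. On the position: the blind forecast that the transition state would be late holds: judged by how far the bond changes have come, the transition state is late.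

How far along is the new bond when it reaches its midpoint? C3-N8 reaches half of its change at 63% of the stretch of the path in which the bonds change.

Now we look at the same pair of atoms at the product end of the stretch. 97% into the stretch of the path in which the bonds change, the electronic energy at B3LYP-D3(BJ)/def2-SVP in the gas phase stands at 45.7 kcal/mol above the minimum at the reactant end of the path; C3-N8 is 1.61 Å long (bond order 0.79).

On the shape of the path: the blind forecast that the path would run in one stage holds: along the path the bonds change in one stage.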